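The forecaster could see the drawn structures, the bonds that change, the level and the medium. It could see no number of the calculation. I start where it started, with the drawing. The step is `C/[N:6]=[N+:3](\C)[N-:4]C(=O)C(F)(F)F.C/[CH:5]=[CH:1]/OC(F)(F)F>>C[N:6]1[N:3](C)[N:4](C(=O)C(F)(F)F)[C@H:5](C)[C@H:1]1OC(F)(F)F`. The step drawn here, read from left to right, is a 1,3-dipolar cycloaddition of an azimine to an alkene. Partner A is `C/[N:6]=[N+:3](\C)[N-:4]C(=O)C(F)(F)F`, which bears N3, N4 and N6, and partner B is `C/[CH:5]=[CH:1]/OC(F)(F)F`, which bears C1 and C5.

I read the atoms one by one. N3 stands in the middle of the nitrogen chain. It carries a methyl group and a formal positive charge. N4 carries the formal negative charge and the trifluoroacetyl group. N6 carries a methyl group and is drawn double to N3. In the alkene, C1 bears the trifluoromethoxy group and C5 bears a methyl group. Two bonds form, N6-C1 and N4-C5. That closes a ring of five atoms: N6, N3, N4, C5 and C1. C1-C5 drops to a single bond, and so does N6-N3. That much is drawn, and I commit to it.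

Now I follow the forecaster. The forecaster reasoned that the trifluoroacetyl group would pull the negative charge of N4 into the carbonyl. It reasoned that N4 would then be the electrophilic end and N6 the nucleophilic end, which is probably mistaken, as an acyl group on N4 should leave N6 the more electrophilic end. On the alkene it expected C1 to accept electron density and C5 to be the electron-rich end. The forecaster concluded that N4 would reach for C5 and that N6 would reach for C1. The forecaster expected N4-C5 to be the shorter forming bond at the transition state and N6-C1 to trail it. It guessed one length for each. The forecaster pictured the transition state as central. It judged partner A to be charged and reactive and partner B to be only weakly polarised. The forecaster inferred a figure for the barrier above the complex from that.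

I set that aside and open the calculation. The saddle point has a single imaginary frequency of 349i cm-1. The path runs in one stage. How long are the forming bonds? The optimised structure has N6-C1 at 2.13 Å at the transition state. The forecast of 2.38 Å for N6-C1 came out 0.25 Å too long. Now the side of N4. There I read N4-C5 at 2.16 Å. The forecast of 2.15 Å for N4-C5 came out 0.01 Å too short, which counts as a hit. Side by side, N6-C1 at the transition state, 2.13 Å, and N4-C5, 2.16 Å, are about the same. Where do the two bonds end up? The product end of the path has N6-C1 at 1.44 Å at the product end of the path and N4-C5 at 1.48 Å.

Next I want bond orders. The bond orders are of Wiberg's kind, in the IAO basis and the charges are IAO charges, at B3LYP-D3(BJ)/def2-SVP. For the new bonds, the transition state shows an N6-C1 bond order of 0.36 at the transition state and an N4-C5 bond order of 0.32. For the bonds that the partners brought along, I find an N6-N3 bond order of 1.34, a C1-C5 bond order of 1.47 and an N3-N4 bond order of 1.19. N6-C1 has made 35% of its change in bond order, and N4-C5 has made 34% of its change in bond order. At the transition state, N6-C1 and N4-C5 are about equally far along, and along the path N6-C1 and N4-C5 change together. Now the transition state as a whole. On average the two forming bonds stand at 34% of their change in bond order at the transition state. The blind forecast that the transition state would be central does not hold: this is an early transition state.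

Charge comes next. How much moves between the partners? Partner A has taken up 0.08 e of charge at the transition state, and partner B has given up 0.08 e of charge at the transition state.

Then the energies. What follows is free energy (low modes after Grimme, 1 M) at ωB97M-V/def2-TZVP on geometries from B3LYP-D3(BJ)/def2-SVP in the gas phase wherever nothing else is named, with each barrier counted from the complex of the two partners. The transition state computed for this step is the endo one. Endo and exo go by the alkene's methyl group here, and not by its ether group. I begin with the frontier orbitals. The gap from the HOMO of partner B to the LUMO of partner A at B3LYP-D3(BJ)/def2-SVP, 4.7 eV, is smaller than the gap from the HOMO of partner A to the LUMO of partner B at B3LYP-D3(BJ)/def2-SVP, 7.1 eV. Next I ask what it costs to reach the saddle shape. The 14.3 kcal/mol of electronic energy to distort partner A, the 10.6 kcal/mol of electronic energy to distort partner B and the electronic interaction energy of -18.1 kcal/mol between them add up to the barrier of 6.8 kcal/mol in electronic energy above the separated molecules at B3LYP-D3(BJ)/def2-SVP in the gas phase. The whole step carries a -29.7 kcal/mol reaction energy in free energy (low modes after Grimme, 1 M) between the minima at the two ends of the path at ωB97M-V/def2-TZVP//B3LYP-D3(BJ)/def2-SVP in the gas phase. One height remains, the one from the complex of the two partners. The calculation arrives at a barrier of 25.4 kcal/mol in free energy (low modes after Grimme, 1 M) above the complex of the two partners at ωB97M-V/def2-TZVP//B3LYP-D3(BJ)/def2-SVP in the gas phase. The blind forecast of 20.0 kcal/mol for the barrier in free energy (low modes after Grimme, 1 M) above the complex of the two partners at ωB97M-V/def2-TZVP//B3LYP-D3(BJ)/def2-SVP in the gas phase came out 5.4 kcal/mol too low.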